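A: The forecaster thought first of the acetyl carbon.

B: On which structures?

A: The step as drawn is `CC(C)(C)/[C:1](=[CH:2]/[CH:9]=[N:5]/C)[O:6][C:7](C)=O>>CC(C)(C)[C:1](/[CH:2]=[CH:9]\[N:5](C)[C:7](C)=O)=[O:6]`.

B: Read it for me.

A: On the left the acetyl group sits on O6, and O6 sits on C1, which bears the tert-butyl group. C1 is double-bonded to C2, C2 is joined to C9, and C9 is double-bonded to N5, which bears a methyl group. On the right the acetyl group sits on N5, and O6 remains on C1.

B: So which bonds must change?

A: N5-C7 forms. O6-C7 breaks. C1-O6 rises to a double bond. C9-C2 rises to a double bond. C2-C1 drops to a single bond. N5-C9 drops to a single bond.

A: As drawn, from left to right, this step is a 1,5-shift of an acyl group from oxygen to nitrogen.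

B: What did those structures suggest about the height of the barrier?

A: The forecaster reasoned that the enol ester was already activated. It thought the imine nitrogen a good nucleophile toward the acetyl carbon. It argued that a much more stable product should make the shift easier still, and that the barrier should stay below those of ordinary all-carbon shifts.

B: And the geometry at the saddle point?

A: The forecaster pictured C7 roughly midway between O6 and N5. It expected N5-C7 to be slightly longer than O6-C7.

B: How did it judge the position of that point along the path?

A: The forecaster reasoned that strong exothermicity should shift the saddle point somewhat toward the reactant. It expected substantial bonding to both heteroatoms there. It concluded that the transition state would be central.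

B: Then to the calculation. Take the bond that forms.

A: The optimised transition state has N5-C7 at 1.85 Å at the transition state. The forecast of 1.95 Å for N5-C7 is 0.10 Å longer than the calculated value and counts as a hit. The product carries N5-C7 at 1.39 Å at the product end of the path.

B: And the bond that breaks?

A: The path opens with O6-C7 at 1.38 Å at the reactant end of the path, and the transition state has O6-C7 at 1.54 Å at the transition state. The forecast of 1.88 Å for O6-C7 is 0.34 Å longer than the calculated value.

B: How high is the climb to that structure?

A: What follows is electronic energy at ωB97M-V/def2-TZVP on geometries from B3LYP-D3(BJ)/def2-SVP in the gas phase wherever nothing else is named, with each barrier counted from the minimum at the reactant end of the path. The calculation gives a reaction energy of -6.5 kcal/mol in electronic energy between the minima at the two ends of the path at ωB97M-V/def2-TZVP//B3LYP-D3(BJ)/def2-SVP in the gas phase. The climb comes out as a 9.5 kcal/mol barrier in electronic energy above the minimum at the reactant end of the path at ωB97M-V/def2-TZVP//B3LYP-D3(BJ)/def2-SVP in the gas phase. The blind forecast of 23.0 kcal/mol for the barrier in electronic energy above the minimum at the reactant end of the path at ωB97M-V/def2-TZVP//B3LYP-D3(BJ)/def2-SVP in the gas phase lies 13.5 kcal/mol over the calculated value.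

B: What does the bonding look like at that point?

A: The bond orders are of Wiberg's kind, in the IAO basis and the charges are IAO charges, at B3LYP-D3(BJ)/def2-SVP. Start with the charges. Nitrogen carries -0.28 e on N5 at the reactant end of the path and -0.18 e on N5 at the transition state. Oxygen carries -0.33 e on O6 at the reactant end of the path and -0.37 e on O6 at the transition state. The acetyl carbon carries 0.54 e on C7 at the reactant end of the path and 0.51 e on C7 at the transition state.

B: And the bonds themselves?

A: The transition state has N5-C7 with a bond order of 0.45 and O6-C7 with a bond order of 0.70. Along the chain it has C1-O6 with a bond order of 1.21 and C2-C1 with a bond order of 1.53. The computed structure also has C9-C2 with a bond order of 1.23 and N5-C9 with a bond order of 1.65.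

B: How far along the path does that put the two drawn changes?

A: N5-C7 has made 39% of its change in bond order. O6-C7 has made 30% of its change in bond order. The two forming and breaking bonds have made 34% of their change in bond order on average.

B: And the look of the transition state as a whole?

A: The blind forecast that the transition state would be central does not hold: this is an early transition state.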